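Notes on this step, groups first, read off the drawing: `CC(=O)[C:5]#[N+:6][N-:2]C.C[N:9]=[CH2:1]>>CC(=O)[C:5]1=[N:6][N:2](C)[CH2:1][N:9]1C`. C5 carries an acetyl group and is bonded to N6, and N2 carries a methyl group. On the other molecule, N9 carries a methyl group and C1 is a methylene end.

The step drawn here, read from left to right, is a 1,3-dipolar cycloaddition of a nitrile imine to an imine.

Partner A is `C[N-:2][N+:6]#[C:5]C(C)=O`, which bears N2, C5 and N6, and partner B is `[CH2:1]=[N:9]C`, which bears C1 and N9. Two bonds form, C5-N9 and N2-C1, and a ring of five atoms closes: C5, N6, N2, C1, N9. N9-C1 drops to a single bond, and C5-N6 drops from a triple to a double bond. For later: the bond orders are of Wiberg's kind, in the IAO basis and the charges are IAO charges, at B3LYP-D3(BJ)/def2-SVP.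

Open questions. Along the path, which of the two new bonds changes first? How long are they at the saddle point? Where between reactant and product does that point lie?

The optimised structure of the saddle point has 2.12 Å for C5-N9 and 2.64 Å for N2-C1 at the transition state. The finished ring has C5-N9 at 1.42 Å at the product end of the path and N2-C1 at 1.46 Å. How far has each bond come? By that count, C5-N9 has covered 25% of the way to its product bond order at the transition state, and N2-C1 has covered 10% of the way to its product bond order. Along the path C5-N9 changes before N2-C1. The two forming bonds have made 18% of their change in bond order on average at the transition state, and this is an early transition state. The path runs in two stages through a single transition state, with no minimum between them.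

Which partner gives electrons? Partner B has given up 0.10 e of charge at the transition state, and partner A has taken up 0.10 e of charge at the transition state. On the orbital side, the gap from the HOMO of partner A to the LUMO of partner B at B3LYP-D3(BJ)/def2-SVP, 6.2 eV, is larger than the gap from the HOMO of partner B to the LUMO of partner A at B3LYP-D3(BJ)/def2-SVP, 5.4 eV.

Now energies. Convention for these notes: unless something else is named, an energy here is an electronic energy at ωB97M-V/def2-TZVP on geometries from B3LYP-D3(BJ)/def2-SVP in the gas phase, and a barrier is counted from the separated molecules. What does it cost to bend each partner into shape? The electronic distortion energy of partner A at B3LYP-D3(BJ)/def2-SVP in the gas phase, 11.5 kcal/mol, is larger than that of partner B, 0.3 kcal/mol. Set against that cost is an electronic interaction energy of -13.0 kcal/mol between the two distorted partners at the transition state at B3LYP-D3(BJ)/def2-SVP in the gas phase.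

How high is the climb? The calculation gives a barrier of 3.7 kcal/mol in electronic energy above the separated molecules at ωB97M-V/def2-TZVP//B3LYP-D3(BJ)/def2-SVP in the gas phase. And where does the step end? The closed ring comes out with a reaction energy in electronic energy between the separate, relaxed molecules of the two sides at ωB97M-V/def2-TZVP//B3LYP-D3(BJ)/def2-SVP in the gas phase that comes to -66.6 kcal/mol.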